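The bonds to make and break in `C[C:2](=[C:8](O)O)[CH2:3][OH:7]>>C[C:2]([C:8](O)(O)[OH:7])=[CH2:3]` are these: C8-O7 forms and C3-O7 breaks. This step is classed by the bonds that change in it: a carbon-oxygen bond forms, a carbon-oxygen bond breaks, a carbon-carbon single bond becomes a double bond and a carbon-carbon double bond becomes a single bond; the other members are steps that start from one molecule, taken from two public data sets and computed anew, that share this pattern. Membership goes by the changing bonds and by which of them share an atom, not by what else the molecule bears; the largest member has 10 non-hydrogen atoms.

The reactant is an open-chain alkene of four carbons, with one oxygen on C3 and two on C8. Its double bond joins C2 to C8. C8 bears two hydroxyl groups and has no hydrogen of its own. C2 also has no hydrogen: it bears a methyl group and the methylene carbon C3. C3 carries two hydrogens and O7, which is a hydroxyl oxygen. Three bonds separate O7 from C8 in the reactant, running through C3 and C2. Neither molecule has a formal charge or a ring as drawn, and only one molecule enters the step. O7 passes from C3 to C8; C8-C2 drops to a single bond, and C3-C2 rises to a double bond. At the saddle point the reacting atoms C2, C3, O7 and C8 form a ring of four atoms. In the product, C8 bears three hydroxyl groups alongside its single bond to C2, and C3 is a methylene end with two hydrogens and its new double bond to C2.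

Barriers from the minimum at the reactant end of the path, in electronic energy, in the gas phase, on geometries optimised at B3LYP-D3(BJ)/def2-SVP. At B3LYP-D3(BJ)/def2-SVP this step's barrier is 57.7 kcal/mol, at ωB97M-V/def2-TZVP 56.6 kcal/mol: a move by -1.1 kcal/mol. That move has a median of +0.7 kcal/mol in its class (302 steps computed alike) and runs from -1.5 kcal/mol to +4.4 kcal/mol in eight of ten: this step lies inside that span. Here the allowance outweighs the class's median move, +0.7 kcal/mol; take the barrier at B3LYP-D3(BJ)/def2-SVP of a next step computed alike and add the median of its class; the barrier at ωB97M-V/def2-TZVP should lie within 3.7 kcal/mol of that: eight of ten or more of the counted steps lay inside. Taken as it is, this step's barrier at B3LYP-D3(BJ)/def2-SVP misses the one at ωB97M-V/def2-TZVP by 1.1 kcal/mol; adding the median gives 58.4 kcal/mol and leaves 1.8 kcal/mol: within the allowance; for this one step adding the median widens the miss. The 302 steps counted include this step.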